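The bonds that have to be made and broken are named by the atom labels of the drawn reaction `N#CCC[C:4](CCC#N)=[O+:7][O-:9].[OH2:2]>>N#CCC[C:4](CCC#N)([O:7][OH:9])[OH:2]`. As drawn, from left to right, this step is an addition of the O-H bond of a single water or alcohol molecule across a carbonyl oxide, computed in the gas phase. C4-O2 and O9-H2 are new on the product side, and O2-H2 is gone, with H2 passing from O2 to O9. C4-O7 drops to a single bond. One reactant is the carbonyl oxide, in which C4 is double-bonded to O7 and carries two identical chains, each made of two methylene units and a terminal cyano group. Each chain is attached to C4 through a methylene carbon, and C4 bears no hydrogen. O7 has a formal positive charge and is singly bonded to the terminal oxygen O9, which has a formal negative charge. The other reactant is water, in which O2 carries H2 and one further hydrogen. The product is a single neutral molecule with no formal charges. In it, C4 has four single bonds: to O2, to O7 and to the two chains. O2 and its hydrogen make up a hydroxyl group on C4, and O7, O9 and H2 make up a hydroperoxy group on the same carbon. Only the level of the energy changes: the geometries are those of B3LYP-D3(BJ)/def2-SVP; by reaction energy is meant the difference between the separate, relaxed molecules of the two sides; electronic energies in the gas phase are used throughout. At M06-2X/def2-TZVP this step's reaction energy is -48.8 kcal/mol; at ωB97M-V/def2-TZVP it is -47.0 kcal/mol: a shift of +1.8 kcal/mol. In this class, with 95 steps counted, the same change of level shifts the reaction energy by +1.6 kcal/mol in the median, by +0.5 kcal/mol to +2.2 kcal/mol in eight of ten; among those counted, this step lies inside that span. As to a further step of the class, the estimate of the reaction energy at ωB97M-V/def2-TZVP is the value at M06-2X/def2-TZVP plus 1.6 kcal/mol, allowing 1.1 kcal/mol (how far the span above reaches from its median); it is the shift's spread that the margin measures: how near either level comes to the true value is another matter. Applied to this step, the rule turns -48.8 kcal/mol into -47.2 kcal/mol (plus 1.6 kcal/mol), against -47.0 kcal/mol at ωB97M-V/def2-TZVP; the difference, 0.2 kcal/mol, is inside the margin.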